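Notes on a ring turn, starting from the drawing: `[cH:8]1[c:10](-[c:6]2[cH:9]cc(F)c[c:2]2[F:7])[c:4]([O:3]c2ccc(S(=O)(=O)Nc3ncns3)cc2C#N)ccc1F`. I begin at the nitrile end. The nitrile sits on a benzene ring that also carries a sulfonamide, and the sulfonamide nitrogen holds a thiadiazole ring. From that first benzene ring, ether oxygen O3 leads to C4 of a second benzene ring. Walking round this ring from C4, I pass a fluorine on the carbon bonded to C8, and then C10 sits between C8 and C4. Structures and energies rest on OrbMol v2 (a neural network potential). The moving part is C10-C6, the link from the second benzene ring to a third, which carries fluorine F7 on C2 and another fluorine further round. The step is the passage of two linked aromatic rings through one plane. Around C10-C6, C2 bears a fluorine, C9 bears a hydrogen, C4 bears an ether oxygen and C8 bears a hydrogen. In the flat form C4 lines up with C9, and C8 with C2. Keep an eye on O3, H8, H9 and F7, the atoms on the flanks of the link.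

Questions from the drawing: how far from flat do the rings sit at each point? How near do O3 and H9 come, and H8 and F7? Does C10-C6 stretch at the transition state? Does the angle at C10 open? How tall is the climb?

Now the shape at the three points. Before the turn the angle between the two ring planes is about 60°, at the transition state 10°, after the turn about 65°. At the transition state the torsion angle C4-C10-C6-C2 comes to -172°. At the transition state C10-C6 is 1.50 Å; it is 1.49 Å before the turn and 1.49 Å after the turn. The angle C4-C10-C6 reads 125° at the saddle, against 121° before the turn and 120° after the turn. Where C4 passes C9, O3···H9 closes to 2.12 Å at the saddle point. Where C8 passes C2, the nearest approach is H8···F7 at 1.99 Å. The potential stands in for ωB97M-V in def2-TZVPD. On to the energies along this path. Barriers start from the first minimum, in gas-phase electronic energy. The turn takes a climb of 12.5 kcal/mol to the saddle point. The path began from one starting conformer. The end lies 1.6 kcal/mol above the start. That leaves 10.9 kcal/mol for the reverse step. The passage with C4 facing C2 was not computed.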